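On seeing `FC(F)[CH2:3][OH:1].C[C:7](C)=[N:2]c1ccc(Cl)cc1>>FC(F)[CH:3]=[O:1].C[CH:7](C)[NH:2]c1ccc(Cl)cc1`, the forecaster pictured the alcohol handing two hydrogens to the imine in one motion. As drawn, from left to right, this step is an uncatalysed transfer of two hydrogens from an alcohol to an imine. Partner A is `[OH:1][CH2:3]C(F)F`, which bears O1, C3, H3 and H1, and partner B is `C[C:7](C)=[N:2]c1ccc(Cl)cc1`, which bears N2 and C7.

What can be read straight from the drawing? C3 carries O1 and a difluoromethyl group, C7 carries two methyl groups and a double bond to N2, and N2 carries an aryl ring with chlorine para to it. H3 must leave C3 for C7, and H1 must leave O1 for N2. In the same step C3-O1 rises to a double bond and C7-N2 drops to a single bond.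

What would such a structure make of the barrier? The forecaster reasoned that the difluoromethyl group would pull electron density from C3 and leave H3 a poor hydride. The forecaster argued that the two methyl groups would make C7 a reluctant acceptor of that hydride. It reasoned that the aryl group would lower the basicity of N2 toward H1. The forecaster concluded that this combination would make the step hard.

And the geometry? The forecaster judged the hydride transfer to be the more demanding event and expected H3-C3 to stretch accordingly. It expected H1 to be on its way to N2 by then. The forecaster assumed a roughly thermoneutral reaction and a synchronous cyclic arrangement. It concluded that the transition state would be central between reactant and product.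

Each of those claims needs a number, and a number needs a convention. Here the level is ωB97X-D/def2-SVP//B3LYP-D3(BJ)/def2-SVP in the gas phase, energies are told in free energy (low modes after Grimme, 1 atm) and a barrier is measured from the separated molecules, save where something else is named.

What separates the two ends of the drawing? The calculation arrives at a 0.8 kcal/mol reaction energy at ωB97X-D/def2-SVP//B3LYP-D3(BJ)/def2-SVP in the gas phase, in free energy (low modes after Grimme, 1 atm), between the separate, relaxed molecules of the two sides.

What does the climb consist of? It can be split into the price of bending each partner and what the bent partners recover from each other. The 89.2 kcal/mol of electronic energy to distort partner A, the 10.9 kcal/mol of electronic energy to distort partner B and the electronic interaction energy of -83.9 kcal/mol between them add up to the barrier of 16.2 kcal/mol in electronic energy above the separated molecules at B3LYP-D3(BJ)/def2-SVP in the gas phase.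

How firm is any one height, given that the method is a choice? One set of structures, the saddle point and the minima on both sides as optimised at B3LYP-D3(BJ)/def2-SVP, gives a barrier in free energy (low modes after Grimme, 1 atm) above the separated molecules in the gas phase of 29.6 kcal/mol at B3LYP-D3(BJ)/def2-SVP, 40.1 kcal/mol at B3LYP/6-31G(d), 31.7 kcal/mol at B3LYP-D3(BJ)/6-31G(d), 40.5 kcal/mol at ωB97X-D/def2-TZVP and 34.1 kcal/mol at ωB97X-D/def2-SVP. The blind forecast of 40.0 kcal/mol for the barrier in free energy (low modes after Grimme, 1 atm) above the separated molecules at ωB97X-D/def2-SVP//B3LYP-D3(BJ)/def2-SVP in the gas phase came out 5.9 kcal/mol too high.

Next, the saddle point itself. Is it a true one? The structure has a single imaginary frequency of 588i cm-1.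

What has to be known about the carbon side is where H3-C3 started and where it stands at the top. The calculation records H3-C3 at 1.11 Å at the reactant end of the path and H3-C3 at 1.26 Å at the transition state. The forecast of 1.38 Å for H3-C3 came out 0.12 Å too long.

On the nitrogen side the reference is the finished bond. The path offers H1-N2 at 1.02 Å at the product end of the path and H1-N2 at 1.08 Å at the transition state. The forecast of 1.22 Å for H1-N2 came out 0.14 Å too long.

Of the two other changing bonds the calculation has H3-C7 at 1.52 Å and O1-H1 at 1.57 Å.

A length is one measure, and a sceptic wants a second. By bond order is meant the Wiberg bond order in the IAO basis, by charge the IAO charge, at B3LYP-D3(BJ)/def2-SVP. How far has each bond come by that measure? Around the hydrogen H3, H3-C3 stands at 37% of its change in bond order at the transition state, and H3-C7 stands at 34% of its change in bond order. Around the hydrogen H1, O1-H1 stands at 78% of its change in bond order, and H1-N2 stands at 76% of its change in bond order. The transfer of H1 runs ahead of that of H3, so the step is less synchronous than the forecaster assumed.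

Has charge moved between the molecules? Partner A has taken up 0.11 e of charge at the transition state, and partner B has given up 0.11 e of charge at the transition state.

What remains to be asked is where the saddle point lies between its two ends. On average the four forming and breaking bonds stand at 56% of their change in bond order at the transition state, and the structure shows a synchronicity of 0.75 at the transition state. The blind forecast that the transition state would be central holds: this is a central transition state.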